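Which groups sit on the reacting atoms? The reaction is `C=[C:9]1C[N:4](C)[CH2:7][O:5]1>>[O:5]=[CH2:7].C=[C:9]1C[N:4]1C`. As drawn, N4 bears a methyl group, C9 bears a methylene group through a carbon-carbon double bond, and C7 bears two hydrogens.

The bonds that change in this step: a carbon-nitrogen bond forms, a carbon-nitrogen bond breaks, a carbon-oxygen bond breaks and a carbon-oxygen single bond becomes a double bond; the members of its class, steps that start from one molecule, drawn from two public data sets and recomputed here, share this pattern. The class takes in which changing bonds share an atom and leaves out all else in a structure; in size the members go up to 10 non-hydrogen atoms.

What is the starting molecule? It is a single five-membered ring, `C=[C:9]1C[N:4](C)[CH2:7][O:5]1`, with one oxygen and one nitrogen in it. O5 links C9 to C7, C7 links O5 to N4, and a ring methylene carbon with no label links N4 back to C9.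

Which bonds change, and between which atoms? C9-O5 breaks, and C7-N4 breaks. N4-C9 forms, across the ring methylene carbon. C7-O5 rises to a double bond. At the saddle point, N4, C7, O5 and C9 make up a ring of four atoms.

What is new in the products? The step gives two molecules. One is formaldehyde, `[CH2:7]=[O:5]`, in which O5 bears a double bond to C7 and nothing else. The other is `C=[C:9]1C[N:4]1C`, with a new three-membered ring of N4, C9 and the ring methylene carbon; N4 now bears C9 where it bore C7, and C9 bears N4 where it bore O5.

The two barriers are taken from the minimum at the reactant end of the path; one level serves throughout, B3LYP-D3(BJ)/def2-SVP in the gas phase, for geometries and harmonic frequencies too; in this class one molecule passes through the saddle point. The zero-point energy is the vibrational energy left at absolute zero; the saddle point's share less the starting point's is added to the electronic barrier. The electronic barrier of this step, 80.6 kcal/mol, becomes 77.4 kcal/mol with zero-point energy: the correction amounts to -3.2 kcal/mol.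

Among 123 steps of this class the correction runs from -2.9 kcal/mol to -1.2 kcal/mol in four cases of five, with -1.9 kcal/mol as its median; the step told here lies under that range. The rule to carry over: electronic barrier less 1.9 kcal/mol gives the barrier with zero-point energy, within 1.0 kcal/mol for at least four in five counted steps. For this step the median correction gives 78.7 kcal/mol, the computed barrier 77.4 kcal/mol: a gap of 1.3 kcal/mol, outside the margin.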